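`C[SiH:5](C)[CH2:1]/[CH:7]=[CH:6]/c1cccc(F)c1`

Si5-C6 is the bond to be made and Si5-C1 the bond to be broken in `C[SiH:5](C)[CH2:1]/[CH:7]=[CH:6]/c1cccc(F)c1>>C[SiH:5](C)[C@H:6](c1cccc(F)c1)[CH:7]=[CH2:1]`. The step drawn here, read from left to right, is a 1,3-silyl shift of an allylsilane.

The reactant `C[SiH:5](C)[CH2:1]/[CH:7]=[CH:6]/c1cccc(F)c1` is a neutral molecule with a chain of three carbon atoms, C1, C7 and C6, which has a dimethylsilyl group at one end and a fluorinated aryl ring at the other. C1 is a methylene carbon: it bears two hydrogen atoms and is bonded to Si5 and C7. Si5 has four single bonds, to C1, to two methyl groups and to one hydrogen atom. C7 bears one hydrogen atom and is joined to C1 by a single bond and to C6 by a double bond. C6 bears one hydrogen atom and the aryl ring, a phenyl ring with a fluorine atom in the meta position relative to C6. The double bond C7-C6 is drawn trans, with C1 and the aryl ring on opposite sides.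

Si5 exchanges C1 for C6 as its carbon partner, and it keeps its two methyl groups and its hydrogen atom. The aryl ring stays on C6. C1-C7 rises to a double bond, and C7-C6 drops to a single bond. Reactant and product are isomers, and neither carries a formal charge. In the product `[CH2:1]=[CH:7][C@@H:6](c1cccc(F)c1)[SiH:5](C)C`, C1 is the methylene end of a new terminal double bond, and C6 is a stereocentre, drawn as one configuration, that bears Si5, C7, the aryl ring and one hydrogen atom.

Both barriers count from the reactant at its lowest located minimum, at B3LYP-D3(BJ)/def2-SVP in the gas phase, with geometries and harmonic frequencies of that level; in this class one molecule passes through the saddle point. Added here is the change in zero-point energy, the energy that a molecule's vibrations keep even at absolute zero. The barrier goes from 47.9 kcal/mol in electronic energy to 46.7 kcal/mol with zero-point energy: by -1.2 kcal/mol. In the 145 reactions counted for this class the median correction is -1.1 kcal/mol, four in five from -1.3 kcal/mol to -0.9 kcal/mol. For a further reaction of the class: its electronic barrier less 1.1 kcal/mol, margin 0.2 kcal/mol: enough in at least four of five counted reactions. 47.9 kcal/mol less 1.1 kcal/mol leaves 46.8 kcal/mol; computed: 46.7 kcal/mol; the gap, 0.1 kcal/mol, lies inside the margin.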